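Student: How close can one get to the barrier and the transition-state geometry of this fragmentation from the drawn structures alone?

Let us start with what the forecaster had in hand and what it lacked. It saw the reactant `CC(=O)C(O)C(N)O`, the two products `N/C=C/O` and `CC(=O)O`, the list of bonds that change, and the level and medium of the calculation. It saw no energy, no length and no bond order. With labels the step reads `C[C:4](=O)[CH:1](O)[CH:9](N)[OH:7]>>N/[CH:9]=[CH:1]/O.C[C:4](=O)[OH:7]`.

The drawing itself tells a good deal. C4 is the ketone carbon, bearing a methyl group. C1 is the neighbouring carbon with a hydroxyl group. C9 carries both the amino group and the hydroxyl oxygen O7. For the products to appear, C4-O7 forms, C1-C4 breaks and C9-O7 breaks. C1-C9 is drawn single in the reactant and rises to a double bond in the product. The four atoms C4, C1, C9 and O7 make up the ring of the transition state.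

Now the reasoning toward the guesses. The forecaster pictured O7 swinging across from C9 to C4 within that ring of four atoms. It reasoned that a shift of an oxygen substituent across so small a ring should be orbitally awkward, so the barrier was expected to be high. The forecaster thought that the amino group on C9 would help by pushing electron density toward the departing oxygen. It reasoned that the carbonyl carbon would receive that oxygen readily. Weighing the awkward ring against these helping groups, the forecaster settled on its guess for the barrier. For the geometry, the forecaster expected both breaking bonds to be stretched substantially at the saddle point. It reasoned that the carbon-carbon cleavage would trail slightly in such a fragmentation, and that this bond should nonetheless be the longer of the two. The forecaster judged that all three changes would stand roughly midway, so the transition state was expected to be central.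

What does the calculation give? Geometry comes before energy. The reactant end of the path shows C1-C4 measuring 1.53 Å at the reactant end of the path and C9-O7 measuring 1.42 Å. The saddle point shows 1.59 Å for C4-O7 and 1.65 Å for C1-C4 and 2.11 Å for C9-O7 at the transition state. To follow how far each bond has come, a convention is needed: charges are IAO charges and bond orders are Wiberg bond orders in the IAO basis, at B3LYP-D3(BJ)/def2-SVP. On that scale, C9-O7 has covered 74% of the way to its product bond order at the transition state, and C4-O7 has covered 58% of the way to its product bond order. For the carbon-carbon bond, C1-C4 has covered 18% of the way to its product bond order. Against the guess that each change would stand roughly midway, C9-O7 has come further and C1-C4 less far. The two breaking bonds can be set side by side: the bond order of C1-C4 at the transition state, 0.78, is larger than that of C9-O7, 0.24. As for the sequence, along the path C9-O7 changes before C1-C4, and along the path C1-C4 lags behind C4-O7. The calculation also gives a synchronicity of 0.68 at the transition state, and the path has a single stage. For the ring as a whole, on average the three forming and breaking bonds stand at 50% of their change in bond order at the transition state.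

Now the energies, and here too a convention is stated once: energies are given in electronic energy at ωB97M-V/def2-TZVP//B3LYP-D3(BJ)/def2-SVP in the gas phase, unless something else is named, and a barrier is counted from the minimum at the reactant end of the path. The calculation gives a barrier of 41.6 kcal/mol in electronic energy above the minimum at the reactant end of the path at ωB97M-V/def2-TZVP//B3LYP-D3(BJ)/def2-SVP in the gas phase. For the balance between the two ends it gives a reaction energy of 1.7 kcal/mol in electronic energy between the minima at the two ends of the path at ωB97M-V/def2-TZVP//B3LYP-D3(BJ)/def2-SVP in the gas phase.

That leaves the guesses, taken one at a time. On the height of the climb, the blind forecast of 55.0 kcal/mol for the barrier in electronic energy above the minimum at the reactant end of the path at ωB97M-V/def2-TZVP//B3LYP-D3(BJ)/def2-SVP in the gas phase came out 13.4 kcal/mol too high. On the carbon-carbon bond, the blind forecast of 2.10 Å for C1-C4 at the transition state came out 0.45 Å too long. On the carbon-oxygen bond that is given up, the forecast of 1.95 Å for C9-O7 came out 0.16 Å too short. On where the saddle point lies along the path, the blind forecast that the transition state would be central holds: the saddle point is central.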